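The step as drawn is `C[c:6]1[c:2](N)o[cH:5][c:4]1N>>C[C:6]1=[C:4](N)[C@H:5]2O[C@:2]21N`. Which groups sit on the reacting atoms? The reactant `C[c:6]1[c:4](N)[cH:5]o[c:2]1N` is a furan, and all four of its ring carbons take part. C2 bears an amino group and is bonded to the ring oxygen. C5 bears a hydrogen and is bonded to the same oxygen. C4 bears the second amino group, and C6, which lies between C2 and C4, bears a methyl group. The step is an isomerisation, with the same atoms on both sides.

The steps of its class are taken from two public data sets and computed anew: those in which the same pattern of bonds between the same elements forms, breaks and changes in order.

Where do the two ends of the new bond lie? They are C2 and C5, the two ring carbons bonded to oxygen. Around the ring they are linked through the oxygen on one path and through C6 and C4 on the other.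

Which bonds change? With the double bonds of the furan written out, C2-C6 and C4-C5 are double and C4-C6 is single. C2-C5 forms. C2-C6 drops to a single bond, C4-C5 drops to a single bond, and C4-C6 rises to a double bond. One bond forms and none breaks, and the ring oxygen keeps both of its carbon neighbours.

What is new in the product `C[C:6]1=[C:4](N)[C@H:5]2O[C@@:2]12N`? Its skeleton is bicyclic: a three-membered ring of two carbons and the oxygen shares an edge with a four-membered carbocycle that holds one double bond. The shared edge is the new bond between C2 and C5, and both of these carbons are stereocentres as drawn. C2 now bears the oxygen, the amino group, C5 and C6, while C5 bears the oxygen, its hydrogen, C2 and C4. The double bond joins C4, with its amino group, to C6, with its methyl group.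

Counted from the minimum at the reactant end of the path: electronic energies, gas phase, geometries from B3LYP-D3(BJ)/def2-SVP throughout. -0.6 kcal/mol: by so much this step's barrier moves from M06-2X/def2-TZVP, 76.6 kcal/mol, to ωB97M-V/def2-TZVP, 76.0 kcal/mol. That move has a median of -1.2 kcal/mol in its class (59 steps computed alike) and runs from -2.1 kcal/mol to -0.6 kcal/mol in eight of ten: this step lies at the upper edge of that span. In eight of ten or more of these steps the class's median, added to the barrier at M06-2X/def2-TZVP, gave the barrier at ωB97M-V/def2-TZVP to within 0.9 kcal/mol: on a next step of the class computed alike allow for that much. For this step the sum is 75.4 kcal/mol and the barrier at ωB97M-V/def2-TZVP 76.0 kcal/mol: 0.6 kcal/mol apart, within the allowance; taken as it is, the barrier at M06-2X/def2-TZVP misses that at ωB97M-V/def2-TZVP by 0.6 kcal/mol; this step is itself among the 59 steps counted.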